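What could the forecaster see? It saw the two structures and the bonds that change. It saw no energy, no length and no bond order from any calculation, and those are what have to be known here.

The step as drawn is `FC(F)(F)[C:4]#[N+:5][O-:3].C[C:8](C)=[CH:9]c1ncco1>>C[C:8]1(C)[O:3][N:5]=[C:4](C(F)(F)F)[C@H:9]1c1ncco1`. As drawn, from left to right, this step is a 1,3-dipolar cycloaddition of a nitrile oxide to an alkene. Partner A is `[O-:3][N+:5]#[C:4]C(F)(F)F`, which bears O3, C4 and N5, and partner B is `C[C:8](C)=[CH:9]c1ncco1`, which bears C8 and C9.

What does the drawing itself say? In partner A, C4 carries the trifluoromethyl group, and N5 stands between C4 and O3. In partner B, C8 carries two methyl groups and C9 carries the oxazolyl ring. C4-C9 forms and O3-C8 forms, and the product holds a five-membered ring of O3, N5, C4, C9 and C8. C9-C8 drops to a single bond, and C4-N5 drops from a triple to a double bond.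

What can be inferred from that alone? The forecaster reasoned that the trifluoromethyl group would make partner A strongly electrophilic. It reasoned that electrons should flow from C9 into C4. The forecaster expected C4-C9 to be considerably further on at the transition state than O3-C8. It thought the two methyl groups on C8 should hold the oxygen end back, and that O3-C8 would stay the longer of the two forming bonds. The forecaster expected the trifluoromethyl group and the conjugated alkene to reduce the barrier. It expected the two methyl groups to add some cost at the oxygen end. The forecaster concluded that the transition state should be early, since forming two bonds and a ring should release a good deal of energy.

Now the questions can be put to the calculation. Where do the forming bonds stand at the saddle point? The optimised structure has C4-C9 at 2.22 Å at the transition state. The forecast of 2.20 Å for C4-C9 turned out 0.02 Å too short, which counts as a hit. And the oxygen end? There the saddle point has O3-C8 at 2.40 Å. The forecast of 2.60 Å for O3-C8 turned out 0.20 Å too long. A length means little without its end point. The product carries C4-C9 at 1.51 Å at the product end of the path and O3-C8 at 1.47 Å.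

Which pairing of frontier orbitals has the narrower gap? The gap from the HOMO of partner B to the LUMO of partner A at B3LYP-D3(BJ)/def2-SVP, 5.1 eV, is smaller than the gap from the HOMO of partner A to the LUMO of partner B at B3LYP-D3(BJ)/def2-SVP, 7.3 eV.

What does the climb cost, and from which zero is it counted? Unless something else is named, barriers are counted from the complex of the two partners and given in electronic energy, in the gas phase, at ωB97M-V/def2-TZVP//B3LYP-D3(BJ)/def2-SVP. The price of reaching the saddle point can be split between the two partners. The 19.3 kcal/mol of electronic energy to distort partner A, the 5.7 kcal/mol of electronic energy to distort partner B and the electronic interaction energy of -17.8 kcal/mol between them add up to the barrier of 7.2 kcal/mol in electronic energy above the separated molecules at B3LYP-D3(BJ)/def2-SVP in the gas phase. One number is still missing, the climb from the complex. The calculation puts it at a barrier of 17.4 kcal/mol above the complex of the two partners, in electronic energy at ωB97M-V/def2-TZVP//B3LYP-D3(BJ)/def2-SVP in the gas phase. The blind forecast of 11.0 kcal/mol for the barrier in electronic energy above the complex of the two partners at ωB97M-V/def2-TZVP//B3LYP-D3(BJ)/def2-SVP in the gas phase turned out 6.4 kcal/mol too low.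

What lies at the other end of the path? The full step carries a reaction energy of -48.5 kcal/mol between the minima at the two ends of the path, in electronic energy at ωB97M-V/def2-TZVP//B3LYP-D3(BJ)/def2-SVP in the gas phase.

One more measure is needed for the look of the saddle point. By bond order is meant the Wiberg bond order in the IAO basis, by charge the IAO charge, at B3LYP-D3(BJ)/def2-SVP. How far have the forming bonds come? The bond order of C4-C9 at the transition state, 0.28, is larger than that of O3-C8, 0.19. C4-C9 has covered 29% of the way to its product bond order at the transition state, and O3-C8 has covered 22% of the way to its product bond order. Elsewhere among the reacting atoms, the computed structure has C4-N5 with a bond order of 2.08, C9-C8 with a bond order of 1.50 and O3-N5 with a bond order of 1.44.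

Is there a halt along the way? Along the path the bonds change in one stage.

Where, then, does the saddle point stand on the path? The two forming bonds have made 25% of their change in bond order on average at the transition state. The blind forecast that the transition state would be early holds: this is an early transition state.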